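Notes to self, reading straight off the drawing: in `COc1cccc([CH2:8]/[CH:9]=[CH:3]\[CH:6]=[CH2:5])c1>>COc1cccc(/[CH:8]=[CH:9]/[CH:3]=[CH:6]\[CH3:5])c1` the benzene ring with its methoxy group sits directly on C8, and the methoxy group stands meta to that point of attachment. As drawn, from left to right, this step is a [1,5]-sigmatropic hydrogen shift.

The reactant has an open chain of five carbons on the ring: C8, C9, C3, C6, C5. C8 is a saturated methylene carbon; its four partners are H8, one further hydrogen, the aryl ring and C9. C9 and C3 share a double bond, drawn cis, with C8 and C6 on the same side of it. C3-C6 is the single bond between the two double bonds, and C6-C5 is the other double bond, a terminal one, with C5 a methylene end carrying two hydrogens. So the reactant holds a conjugated diene, and the saturated carbon C8 stands between that diene and the ring. C9, C3 and C6 each bear one hydrogen, and the aryl ring is the one substituent on the chain.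

One bond breaks and one forms: H8-C8 breaks and H8-C5 forms, at the two ends of the chain. C8-C9 rises to a double bond, and C3-C6 rises to a double bond. C9-C3 drops to a single bond, and C6-C5 drops to a single bond. The product carries a new methyl group at C5, with the former H8 as one of its three hydrogens, and C8 bears one hydrogen and the aryl ring on a trans double bond, conjugated with the cis double bond C3-C6.

Electronic energies in the gas phase, barriers from the reactant at its lowest located minimum; both levels on geometries from B3LYP-D3(BJ)/def2-SVP. From B3LYP/def2-SVP to B3LYP-D3(BJ)/def2-SVP this step's barrier goes from 31.9 kcal/mol to 31.3 kcal/mol: by -0.6 kcal/mol. For that change the class's median is -1.2 kcal/mol over 502 steps computed alike; eight of ten lie between -2.9 kcal/mol and +0.6 kcal/mol; this step lies inside that span. For a next step of this class computed alike: add the class's median to the barrier at B3LYP/def2-SVP and allow for 1.8 kcal/mol: so near the sum came to the barrier at B3LYP-D3(BJ)/def2-SVP in eight of ten or more of these steps. For this step too the sum came within the allowance: 30.7 kcal/mol, 0.6 kcal/mol from its barrier at B3LYP-D3(BJ)/def2-SVP.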